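`N#C/[CH:1]=[CH:4]/[CH:3]=[CH2:6].CC(C)[CH:5]=[O:7]`

I start with the ring. Six atoms take part: C1, C4, C3, C6, C5 and O7. They make the ring of the saddle point, and the approach is endo.

The diene is `[CH2:6]=[CH:3]/[CH:4]=[CH:1]/C#N`. It carries a cyano group on C1. The chain runs C1, C4, C3, C6, and C6 is the methylene end. The other molecule is the aldehyde `CC(C)[CH:5]=[O:7]`. Its carbonyl carbon is C5, its oxygen is O7, and an isopropyl group sits on C5.

Now the bonds. C6-C5 forms. C1-O7 forms. That joins both ends of the diene to the carbonyl group. Inside the diene, C6-C3 drops to a single bond. C4-C1 drops to a single bond. C3-C4 rises to a double bond. C5-O7 drops to a single bond. Two bonds form, and four change their order. I write the whole step down: `N#C/[CH:1]=[CH:4]/[CH:3]=[CH2:6].CC(C)[CH:5]=[O:7]>>CC(C)[C@H:5]1[CH2:6][CH:3]=[CH:4][C@@H:1](C#N)[O:7]1`. The product `CC(C)[C@H:5]1[CH2:6][CH:3]=[CH:4][C@@H:1](C#N)[O:7]1` holds one oxygen in its ring, with the cyano group on C1 and the isopropyl group on C5, the two carbons next to O7.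

I need a convention before any energy. It is this: unless something else is named, an energy here is an electronic energy at B3LYP-D3(BJ)/def2-SVP in the gas phase, and a barrier is counted from the separated molecules. The saddle point and the minima on both sides were optimised at that level. Every other level is a single point on those geometries.

What is open? How high is the barrier at the geometry's own level? What does each of the other four levels do to it? I take them by name, one after another.

I begin with the shifts. For the same hybrid with the other basis set, set against B3LYP-D3(BJ)/def2-SVP, B3LYP/6-31G(d)//B3LYP-D3(BJ)/def2-SVP raises the barrier, counted from the separated molecules, by 7.7 kcal/mol, both in electronic energy in the gas phase (this shift includes the effect of dropping the dispersion correction). Next in my order, set against B3LYP-D3(BJ)/def2-SVP, M06-2X/6-311+G(d,p)//B3LYP-D3(BJ)/def2-SVP raises the barrier, counted from the separated molecules, by 3.7 kcal/mol, both in electronic energy in the gas phase. Then comes the third name with the geometry's own basis set: set against B3LYP-D3(BJ)/def2-SVP, ωB97X-D/def2-SVP//B3LYP-D3(BJ)/def2-SVP raises the barrier, counted from the separated molecules, by 2.7 kcal/mol, both in electronic energy in the gas phase. With the triple-zeta set, set against B3LYP-D3(BJ)/def2-SVP, ωB97X-D/def2-TZVP//B3LYP-D3(BJ)/def2-SVP raises the barrier, counted from the separated molecules, by 5.9 kcal/mol, both in electronic energy in the gas phase.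

Now the barriers themselves, in the same order. The geometry's own level gives a barrier of 24.2 kcal/mol in electronic energy above the separated molecules at B3LYP-D3(BJ)/def2-SVP in the gas phase. The second level in my order has a barrier of 31.9 kcal/mol in electronic energy above the separated molecules at B3LYP/6-31G(d)//B3LYP-D3(BJ)/def2-SVP in the gas phase. The third yields a barrier of 27.8 kcal/mol in electronic energy above the separated molecules at M06-2X/6-311+G(d,p)//B3LYP-D3(BJ)/def2-SVP in the gas phase. For the fourth I note a barrier of 26.9 kcal/mol in electronic energy above the separated molecules at ωB97X-D/def2-SVP//B3LYP-D3(BJ)/def2-SVP in the gas phase. The fifth comes out with a barrier of 30.0 kcal/mol in electronic energy above the separated molecules at ωB97X-D/def2-TZVP//B3LYP-D3(BJ)/def2-SVP in the gas phase.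

The reaction energies get their own pass. What separates the two sides at each level? I find a reaction energy of -18.3 kcal/mol in electronic energy between the separate, relaxed molecules of the two sides at B3LYP-D3(BJ)/def2-SVP in the gas phase. After it stands a reaction energy of -11.0 kcal/mol in electronic energy between the separate, relaxed molecules of the two sides at B3LYP/6-31G(d)//B3LYP-D3(BJ)/def2-SVP in the gas phase. The third entry is a reaction energy of -22.0 kcal/mol in electronic energy between the separate, relaxed molecules of the two sides at M06-2X/6-311+G(d,p)//B3LYP-D3(BJ)/def2-SVP in the gas phase. The fourth is a reaction energy of -25.0 kcal/mol in electronic energy between the separate, relaxed molecules of the two sides at ωB97X-D/def2-SVP//B3LYP-D3(BJ)/def2-SVP in the gas phase. The list closes with a reaction energy of -19.3 kcal/mol in electronic energy between the separate, relaxed molecules of the two sides at ωB97X-D/def2-TZVP//B3LYP-D3(BJ)/def2-SVP in the gas phase.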